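Start with the reaction as drawn for the trifluoromethyl member: `CO[c:8]1oc(=O)[cH:6][cH:9][cH:2]1.FC(F)(F)[C:5]#[CH:4]>>CO[C@:8]12OC(=O)[C@H:6]([CH:9]=[CH:2]1)[CH:4]=[C:5]2C(F)(F)F`. The pyrone `CO[c:8]1[cH:2][cH:9][cH:6]c(=O)[o:1]1` carries a methoxy group on C8, which also holds the ring oxygen, and C6 sits right next to the lactone carbonyl. The alkyne has a hydrogen on C4 and the trifluoromethyl group on C5. In the methoxy member the pyrone stays as it is, and the alkyne is `[CH:4]#[C:5]OC`, with a methoxy group on C5 in place of the trifluoromethyl group. C6-C4 and C8-C5 are the two new bonds. The one change sits directly on an atom that gains a bond.

The forecaster mistakenly reasoned that the methoxy group would make C8 the electron-rich end of the ring and that the carbonyl would make C6 the electron-poor end, when in fact they make C6 the electron-rich end and C8 the electron-poor one. On that mistaken premise, it expected the trifluoromethyl alkyne to suit such a partner, with orbitals and polarity pulling the same way in the bonds C8-C5 and C6-C4. The forecaster argued that the methoxy alkyne would bring two donors together and would put its less nucleophilic carbon on the supposedly electron-rich end. The forecaster concluded that the trifluoromethyl member should have the lower barrier, and it guessed the size of the gap too.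

The level is ωB97M-V/def2-TZVP//B3LYP-D3(BJ)/def2-SVP in the gas phase and the energies are given in electronic energy, unless something else is named; a barrier is counted from the separated molecules. As to the order of the two members, the blind forecast that the trifluoromethyl member would have the lower barrier holds: the barrier in electronic energy above the separated molecules at ωB97M-V/def2-TZVP//B3LYP-D3(BJ)/def2-SVP in the gas phase for the methoxy member, 22.9 kcal/mol, is higher than that for the trifluoromethyl member, 19.3 kcal/mol. The blind forecast of 5.0 kcal/mol for the gap by which the trifluoromethyl member would lie below the other, both barriers taken in electronic energy above the separated molecules at ωB97M-V/def2-TZVP//B3LYP-D3(BJ)/def2-SVP in the gas phase, came out 1.4 kcal/mol too large, which counts as a hit. Set side by side in the calculation, the barrier in electronic energy above the separated molecules at ωB97M-V/def2-TZVP//B3LYP-D3(BJ)/def2-SVP in the gas phase of the methoxy member lies 3.6 kcal/mol above that of the trifluoromethyl member.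

What does the swap on C5 do at each transition state? Bond orders are Wiberg bond orders in the IAO basis and charges are IAO charges, at B3LYP-D3(BJ)/def2-SVP. C8-C5 is the bond that forms at the carbon holding the swapped group. For that bond and for C6, the two members are about the same in the share of its change in bond order that C8-C5 has made and the charge on C6, all at the transition state. The other new bond, C6-C4, forms at the carbon holding the hydrogen. Here the share of its change in bond order that C6-C4 has made at the transition state of the trifluoromethyl member, 41%, is larger than that at the transition state of the methoxy member, 34%. At the transition state of the methoxy member, C6-C4 and C8-C5 are about equally far along. As for the place of the saddle point on the path, the transition state is early in both members.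

Where the step ends is the next question. The products are `CO[C@:8]12[CH:2]=[CH:9][C@H:6]([CH:4]=[C:5]1C(F)(F)F)C(=O)O2` and `CO[C:5]1=[CH:4][C@H:6]2[CH:9]=[CH:2][C@:8]1(OC)[O:1]C2=O`. In both, C9-C2 rises to a double bond, C8-C2 and C6-C9 drop to single bonds, C4-C5 drops from a triple to a double bond, and C8 and C6 each end up holding one of the new bonds. Across the whole step, the reaction energy in electronic energy between the separate, relaxed molecules of the two sides at ωB97M-V/def2-TZVP//B3LYP-D3(BJ)/def2-SVP in the gas phase for the trifluoromethyl member, -40.0 kcal/mol, is higher than that for the methoxy member, -43.9 kcal/mol.

Then come the two alkyne carbons. On C5, the carbon holding the group, the charge on C5 at the transition state of the trifluoromethyl member, -0.18 e, is more negative than that at the transition state of the methoxy member, 0.09 e. At its neighbour, the charge on C4 at the transition state of the trifluoromethyl member, -0.14 e, is more positive than that at the transition state of the methoxy member, -0.30 e.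

Does the charge on C4 go along with the barrier in this pair?

In this pair the lower barrier in electronic energy above the separated molecules at ωB97M-V/def2-TZVP//B3LYP-D3(BJ)/def2-SVP in the gas phase goes with the less negative charge on C4 at the transition state.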